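The reaction is `C/[CH:3]=[C:2](/O)[C:8](=O)[CH2:6]N>>C[CH:3]([C:2](O)=[C:8]=O)[CH2:6]N`. In the reactant `C/[CH:3]=[C:2](/O)[C:8](=O)[CH2:6]N`, C3 is an alkene carbon that bears a methyl group and one hydrogen. Its partner in the double bond, C2, bears a hydroxyl group and is bonded to the carbonyl carbon C8. C8 in turn is bonded to the methylene carbon C6, which bears an amino group. In the product `C[CH:3]([C:2](O)=[C:8]=O)[CH2:6]N`, C6 sits on C3, and C8 has only C2 and its oxygen as neighbours.

Setting the two drawings side by side gives the list of changes. C6-C3 forms. C6-C8 breaks. C2-C3 drops to a single bond. C8-C2 rises to a double bond. The reacting atoms C3, C2, C8 and C6 form a ring of four atoms at the saddle point.

The forecaster reasoned that a saturated migrating carbon has no low-lying orbital for bonding to two centres at once. It reasoned that reaching across C2 forces a four-membered arrangement at a severe cost in angles. The amino group on C6 and the hydroxyl group on C2 were thought to lend some electron density, but the forecaster judged that neither could remove the cost of such an alkyl shift. The barrier was therefore expected to be very high. The forecaster thought the cumulated product should lie well above the reactant, so the transition state should resemble that product. Both partial bonds to C6 were expected to be long, with the breaking bond stretched substantially and the forming bond expected to be the longer of the two. By change in bond order, the forecaster expected the breaking bond to be the further advanced.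

How long are the two partial bonds to C6? The calculation gives this comparison: C6-C3 at the transition state, 2.60 Å, is longer than C6-C8, 2.40 Å. On the forming bond: the blind forecast of 2.20 Å for C6-C3 at the transition state was 0.40 Å too short. On the breaking bond: the forecast of 2.10 Å for C6-C8 was 0.30 Å too short.

How far has each bond come? A convention is needed for that question: by bond order is meant the Wiberg bond order in the IAO basis, by charge the IAO charge, at B3LYP-D3(BJ)/def2-SVP on the data set's geometries. The calculation gives a C6-C3 bond order of 0.28 at the transition state and a C6-C8 bond order of 0.28. Set against each bond's own change between the two sides, C6-C3 has made 28% of its change in bond order, and C6-C8 has made 71% of its change in bond order. On the two changing bonds: the blind forecast that C6-C8 would be further along than C6-C3 at the transition state holds: at the transition state, C6-C3 is less advanced than C6-C8. On their mean, on average the two forming and breaking bonds stand at 50% of their change in bond order at the transition state, and this is a central transition state. The frame of C3, C2 and C8 shows a C8-C2 bond order of 1.44 at the transition state and a C2-C3 bond order of 1.26.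

Where does the charge sit in the four-membered ring? The calculation finds C6 with a charge of -0.21 e, C8 with a charge of 0.27 e and C3 with a charge of -0.15 e.

There remain the energies, and for them a convention applies: what follows is electronic energy at B3LYP-D3/TZVP in the gas phase wherever nothing else is named, with each barrier counted from the reactant as the data set optimised it on its own. The energies are the RGD1 data set's own, at B3LYP-D3/TZVP; the set assigned the saddle point to this reaction with a trained classifier and reports no path followed from it at a DFT level; bond orders and charges are ours, at B3LYP-D3(BJ)/def2-SVP on the data set's geometries. For the forward direction the calculation gives a barrier in electronic energy at B3LYP-D3/TZVP in the gas phase (above the reactant as the data set optimised it on its own) that comes to 84.0 kcal/mol. On that height: the blind forecast of 60.0 kcal/mol for the barrier in electronic energy at B3LYP-D3/TZVP in the gas phase (above the reactant as the data set optimised it on its own) was 24.0 kcal/mol too low. For the two sides the calculation gives a reaction energy in electronic energy at B3LYP-D3/TZVP in the gas phase (between the molecules of the two sides, each as the data set optimised it on its own) that comes to 18.9 kcal/mol. For the way back it gives a reverse barrier of 65.0 kcal/mol in electronic energy at B3LYP-D3/TZVP in the gas phase (above the product as the data set optimised it on its own).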